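On seeing the structures, the forecaster thought of a ring closure in one step. A four-carbon chain with fluorine at one end meets an alkene that carries a chlorine atom at one carbon and an acetyl group at the other. Partner A is `[CH2:2]=[CH:8]/[CH:7]=[CH:4]/F`, which bears C2, C4, C7 and C8, and partner B is `CC(=O)/[CH:6]=[CH:5]/Cl`, which bears C5 and C6.

Which bonds must change can be read off the drawing. C2-C5 forms and C4-C6 forms, and the product is a six-membered ring with fluorine and the acetyl group on neighbouring ring carbons. C8-C7 rises to a double bond, while C2-C8, C7-C4 and C5-C6 each drop to a single bond.

How long would the two new bonds be at the saddle point? The forecaster reasoned that the acetyl group would draw electron density out of the alkene and leave C5 as its poor end. It reasoned that fluorine on C4 would push density along the chain toward C2. The strongest interaction was therefore expected between C2 and C5, so that this contact should be the tighter of the two and C4-C6 should stay the wider one. The forecaster thought that chlorine on C5 would hold bonding there back a little, but it expected the imbalance to keep its direction.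

How high would the barrier be? The forecaster pictured two partners of middling reactivity and expected an entropic cost of bringing two molecules together on top of the electronic climb. As for the place of the saddle point along the way, the forecaster guessed that it would lie midway between reactants and product.

Now to the geometry of the optimised saddle point, in which the reacting atoms form a ring of six atoms in the exo arrangement, with the acetyl carbonyl group s-cis to the reacting C5-C6 double bond. The contact at the unsubstituted chain end comes out as C2-C5 at 2.10 Å at the transition state. The forecast of 2.20 Å for C2-C5 is 0.10 Å longer than the calculated value and counts as a hit.

The other contact, at the carbon that bears fluorine, is C4-C6 at 2.45 Å. On this distance, the forecast of 2.46 Å for C4-C6 is 0.01 Å longer than the calculated value and counts as a hit.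

What does the climb cost? A word on conventions: what follows is free energy (harmonic, 1 M) at ωB97M-V/def2-TZVP on geometries from B3LYP-D3(BJ)/def2-SVP in the gas phase wherever nothing else is named, with each barrier counted from the separated molecules. The calculation finds a 30.4 kcal/mol barrier in free energy (harmonic, 1 M) above the separated molecules at ωB97M-V/def2-TZVP//B3LYP-D3(BJ)/def2-SVP in the gas phase. For the height, the blind forecast of 29.0 kcal/mol for the barrier in free energy (harmonic, 1 M) above the separated molecules at ωB97M-V/def2-TZVP//B3LYP-D3(BJ)/def2-SVP in the gas phase lies 1.4 kcal/mol under the calculated value and counts as a hit.

How far have the bonds come at that point? Here charges are IAO charges and bond orders are Wiberg bond orders in the IAO basis, at B3LYP-D3(BJ)/def2-SVP. In these terms C2-C5 has made 42% of its change in bond order at the transition state, and C4-C6 has made 26% of its change in bond order. Further, on average the two forming bonds stand at 34% of their change in bond order. Regarding the place of the saddle point on the way from reactants to product, the blind forecast that the transition state would be central does not hold: this is an early transition state.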